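Look at what stays the same in both reactions. The ketene `CC(=C=O)C(C)C` is one partner each time, and an aldehyde is the other. Take the methoxymethyl case as your drawing: `CC(C)[C:5](C)=[C:4]=O.COC[CH:9]=[O:1]>>COC[C@@H:9]1[C@@:5](C)(C(C)C)[C:4](=O)[O:1]1`. You can read the bond changes straight off it. C5-C9 forms and C4-O1 forms, while C5-C4 drops to a single bond and C9-O1 drops to a single bond. The product in each reaction is a lactone with a four-membered ring.

What differs? Only the group on C9: methoxymethyl in `COCC=O`, methyl in `CC=O`. The change therefore sits directly on an atom that gains a bond, with no atom in between.

That leaves you with two questions. Does the barrier respond to this change, and in which direction? And what differs at the transition state?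

Begin with the energies: the level is ωB97M-V/def2-TZVP//B3LYP-D3(BJ)/def2-SVP in the gas phase and the energies are given in electronic energy, unless something else is named; a barrier is counted from the separated molecules. In the calculation, from the methyl member to the methoxymethyl member the barrier in electronic energy above the separated molecules at ωB97M-V/def2-TZVP//B3LYP-D3(BJ)/def2-SVP in the gas phase goes down by 2.3 kcal/mol, from 26.5 kcal/mol to 24.2 kcal/mol.

Now turn to the transition states, and note one convention before you compare them: the charges are IAO charges and the bond orders are of Wiberg's kind, in the IAO basis, at B3LYP-D3(BJ)/def2-SVP. The varied group stands on C9. The bond to ask about next is C5-C9. How long is it in each member? In the optimised structures, C5-C9 at the transition state of the methyl member, 2.48 Å, is longer than that bond at the transition state of the methoxymethyl member, 2.35 Å.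

Then take the other new bond, C4-O1. What do you find there? C4-O1 at the transition state of the methoxymethyl member, 1.83 Å, is longer than that bond at the transition state of the methyl member, 1.70 Å.

Which bond has come further in the methyl member? At the transition state of the methyl member, C5-C9 is less advanced than C4-O1. And where do the two saddle points stand on the path? The transition state is early in both members.

O1 is the oxygen of the aldehyde. What charge does it carry? The charge on O1 at the transition state of the methoxymethyl member, -0.42 e, is more negative than that at the transition state of the methyl member, -0.35 e. And the three reacting carbons? The two members are about the same in the charge on C5, the charge on C4 and the charge on C9, all at the transition state.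

Where does each step end? The reaction energy in electronic energy between the separate, relaxed molecules of the two sides at ωB97M-V/def2-TZVP//B3LYP-D3(BJ)/def2-SVP in the gas phase for the methyl member, -35.8 kcal/mol, is higher than that for the methoxymethyl member, -37.4 kcal/mol.

What do the energies from the geometry step itself give for the barrier? The barrier in electronic energy above the separated molecules at B3LYP-D3(BJ)/def2-SVP in the gas phase for the methoxymethyl member, 20.2 kcal/mol, is lower than that for the methyl member, 21.5 kcal/mol.

Now, how does the barrier go with the C5-C9 distance at the transition state?

In this pair the lower barrier in electronic energy above the separated molecules at ωB97M-V/def2-TZVP//B3LYP-D3(BJ)/def2-SVP in the gas phase goes with the shorter C5-C9 distance at the transition state.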